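`CC(C)(C)[N+:9]([B-:8](Cl)(Cl)[CH2:2][CH:4]=[CH2:5])=[CH2:3]>>CC(C)(C)[N:9]([B:8](Cl)Cl)[CH2:3][CH2:5][CH:4]=[CH2:2]`

`CC(C)C[N+:9]([B-:8](Cl)(Cl)[CH2:2][CH:4]=[CH2:5])=[CH2:3]>>CC(C)C[N:9]([B:8](Cl)Cl)[CH2:3][CH2:5][CH:4]=[CH2:2]`

The pair shown is made of two reactions of a single class: each time, from left to right as drawn, a transfer of the allyl group from boron to the imine carbon within the adduct of an allylborane with an imine, over a ring of six, giving an aminoborane.

The tert-butyl member and the isobutyl member share the same working parts. On the left-hand side of each stands one overall neutral adduct, with a formal negative charge on B8 and a formal positive charge on N9. B8 carries two chlorines and an allyl chain, C2-C4-C5, and it is joined to N9. N9 is doubly bonded to the methylene carbon C3. On the right-hand side of each stands one aminoborane with no formal charges, and N9 now carries a four-carbon chain, C3-C5-C4-C2, with its double bond at the far end.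

Between the two sides, C5-C3 forms as the new carbon-carbon bond, and C2-B8 breaks. C4-C2 rises to a double bond, while C5-C4 drops to a single bond. N9-C3 also drops to a single bond.

The one group changed is the one on N9, on both sides of each reaction. N9 is itself an atom whose bond changes, and it stands next to C3 and B8. In the tert-butyl member, N9 bears a carbon with three methyl groups. In the isobutyl member, a methylene carbon stands between N9 and a carbon with two methyl groups.

Both reaction energies are defined alike: the difference between the reactant and the product, each at its lowest located minimum, with the left-hand side subtracted; neither the kind of energy nor the medium changes: each number is an electronic reaction energy in the gas phase; reactants and products keep the structures optimised at B3LYP-D3(BJ)/def2-SVP, at whichever level their energy is computed; two reaction energies within 1.0 kcal/mol of each other are too close to call; otherwise the more negative one is named as the lower.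

At B3LYP-D3(BJ)/def2-SVP, -19.5 kcal/mol is computed as the reaction energy of the tert-butyl member, -21.1 kcal/mol as that of the isobutyl member: a difference of 1.6 kcal/mol, and the isobutyl member lies lower.

The tert-butyl member has a reaction energy of -18.3 kcal/mol at ωB97M-V/def2-TZVP, the isobutyl member one of -20.5 kcal/mol, so that the isobutyl member lies 2.2 kcal/mol lower.

Run the isobutyl member's reaction forwards and the tert-butyl member's backwards, on paper: the energy of that exchange is the isobutyl member's reaction energy less the tert-butyl member's.

Between B3LYP-D3(BJ)/def2-SVP and ωB97M-V/def2-TZVP the shifts in reaction energy are +1.2 kcal/mol for the tert-butyl member, +0.6 kcal/mol for the isobutyl member; that takes the difference from -1.6 kcal/mol to -2.2 kcal/mol: a change of 0.6 kcal/mol.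

Within the class (182 counted pairs from 134 reactions), signs aside, the median is 0.6 kcal/mol for a reaction energy's shift and 0.6 kcal/mol for a difference's change, and 1.0 kcal/mol bounds the change in eight pairs out of ten; for the 102 pairs that can be ranked at B3LYP-D3(BJ)/def2-SVP, the ranking at ωB97M-V/def2-TZVP is the same in 89, reversed in none and too close to call in 13; this pair is one of the pairs counted for the class.

If a pair is a new one of this class, carry the difference at B3LYP-D3(BJ)/def2-SVP over unchanged; eight times out of ten the difference at ωB97M-V/def2-TZVP lies within 1.0 kcal/mol of that; the lower member stays the lower in 89 of 102 pairs that can be ranked; single reaction energies are shifted no more than differences in this class: 0.6 kcal/mol against 0.6 kcal/mol in the median; the counts compare one setting with the other and give no verdict on either level.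

Carried over unchanged, this pair's difference would be off by 0.6 kcal/mol, within the 1.0 kcal/mol allowed; at B3LYP-D3(BJ)/def2-SVP as at ωB97M-V/def2-TZVP, the lower reaction energy belongs to the isobutyl member.

How often such an estimate holds was counted on some computed cases of the class; for further cases it may hold less often.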